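Student: How high is the barrier for splitting `[H]/N=[C:3](/[NH:1]C(C)=O)[C:7](C)(C)C` into `CC(C)C` and `CC(=O)N=C=N`, and what does the saddle point look like?

On seeing the structures, the forecaster thought of an elimination in which a hydrogen would have to reach a saturated carbon that offers no lone pair to receive it. The forecaster reasoned that losing an alkane through a small ring of reacting atoms should be very costly. It reasoned that some groups should take a little off that cost. The tert-butyl group was thought to leave readily with radical or cation character. The acetyl group was expected to make H1 more acidic, and the remaining imine nitrogen was expected to help C3 become a cumulated centre. On the geometry, the forecaster argued that the heavy-atom bond C7-C3 should be strongly stretched, because the tert-butyl carbon would have to pull away for H1 to reach it. The forecaster pictured H1 in flight, with N1-H1 stretched and the hydrogen expected to be partly transferred. From a carbon-carbon bond that it thought largely broken, the forecaster concluded that the transition state would be late.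

Let me set the labels straight so that you can read what comes next. Here is the labelled reaction: `[H]/N=[C:3](/[NH:1]C(C)=O)[C:7](C)(C)C>>C[CH:7](C)C.CC(=O)[N:1]=[C:3]=N`. In the reactant H1 sits on N1, which also bears the acetyl group, and C3 carries the imine nitrogen and the tert-butyl carbon C7. Between reactant and products, N1-H1 breaks, C7-C3 breaks and C7-H1 forms. The reacting atoms N1, C3, C7 and H1 form a ring of four atoms at the transition state.

The RGD1 data set gives the saddle point and the energies: electronic energies at B3LYP-D3/TZVP in the gas phase, each side as the set optimised it, each molecule on its own. Ours, on the set's geometries, are the bond orders (Wiberg, IAO basis) and the IAO charges, at B3LYP-D3(BJ)/def2-SVP. The set assigned the saddle point to this reaction with a trained classifier, and it reports no path followed from it at a DFT level.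

Take the hydrogen to begin with. The optimised saddle point has an N1-H1 distance of 1.34 Å at the transition state. On that bond, the forecast of 1.35 Å for N1-H1 is 0.01 Å longer than the calculated value and counts as a hit. Toward its new partner the same hydrogen shows a C7-H1 distance of 1.36 Å. The carbon-carbon bond comes next, and the structure shows a C7-C3 distance of 2.05 Å. The forecast of 2.25 Å for C7-C3 is 0.20 Å longer than the calculated value.

The bond orders describe the same picture in another measure. The analysis assigns a bond order of 1.35 for N1-C3. For the two breaking bonds, the bond order of C7-C3 at the transition state, 0.41, is larger than that of N1-H1, 0.32. On each bond's share of its change: N1-H1 stands at 63% of its change in bond order at the transition state, C7-C3 stands at 56% of its change in bond order, and C7-H1 stands at 33% of its change in bond order. Averaged, the three forming and breaking bonds have made 51% of their change in bond order on average. As to where the saddle point lies between the two sides, the blind forecast that the transition state would be late does not hold: the saddle point is central.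

Now your question about the height. For the step as a whole the data set has a reaction energy that comes to 22.4 kcal/mol. The back reaction faces a reverse barrier of 73.3 kcal/mol above the separate products. In the forward direction the calculation finds a barrier above the reactant that comes to 95.7 kcal/mol. Against that number, the blind forecast of 86.0 kcal/mol for the barrier lies 9.7 kcal/mol under the calculated value.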